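The bond to be made and the bond to be broken are read from `CC(C)(Cl)[CH:9]=[O+:3][BH3-:7]>>CC(C)(Cl)[CH2:9][O:3][BH2:7]`: H7-C9 forms and B7-H7 breaks. The step drawn here, read from left to right, is a hydride shift from boron to carbon in the Lewis adduct of a borane and a carbonyl compound. The reactant is the adduct of borane with an aldehyde. B7 bears three hydrogens, H7 among them, and a negative formal charge. O3 bears a positive formal charge, with a single bond to B7 and a double bond to C9. C9 carries one hydrogen and a carbon that holds a chlorine and two methyl groups. In the product, C9-O3 drops to a single bond. C9 carries two hydrogens, the former H7 one of them, and the three neighbours of B7 are two hydrogens and O3. The product bears no formal charge on any atom. Barriers are told in electronic energy, at B3LYP-D3(BJ)/def2-SVP; a barrier is counted from the reactant at its lowest located minimum; the structures are the gas-phase ones throughout, and a solvent model is laid on them in single-point calculations. From the gas phase to a conductor-like polarizable continuum model of toluene this step's barrier goes from 14.4 kcal/mol to 16.4 kcal/mol; that makes a shift of +2.0 kcal/mol. In the class as counted, 257 steps, the shift of the barrier has +1.5 kcal/mol as its median and +1.1 kcal/mol to +1.9 kcal/mol as the span of eight in ten; this step, itself counted, lies above that span. For a further step that belongs to this class, add 1.5 kcal/mol to the value in the gas phase, and the result estimates that step's barrier in the conductor-like model of toluene; the margin that goes with the estimate is 0.4 kcal/mol, the span's greatest distance from the median; what the margin covers is the shift's spread among the counted steps, not a model's error. On the present step 14.4 kcal/mol plus 1.5 kcal/mol comes out at 15.9 kcal/mol; the calculation in the conductor-like model of toluene gives 16.4 kcal/mol, and that leaves 0.5 kcal/mol, outside the margin; with nothing added the gap would be 2.0 kcal/mol.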